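The bonds to be made and broken stand in the reaction as drawn, `CC(C)[C@H:6](C(F)F)[C:9](=O)[CH:4]=[N+:7]=[N-:1]>>CC(C)[C@H:6](C(F)F)[CH:4]=[C:9]=O.[N:7]#[N:1]`: C6-C4 is the new bond, while C6-C9 and C4-N7 are lost. As drawn, from left to right, this step is a Wolff rearrangement. The reactant is a diazo ketone. Its carbonyl carbon C9 bears the oxygen and is joined on one side to C6 and on the other to C4. C4 carries one hydrogen and the diazo group, in which N7, bonded to C4, is the formally positive nitrogen and N1, at the end of the chain, the formally negative one. C6 is a stereocentre carrying a hydrogen, an isopropyl group and a difluoromethyl group. Two molecules stand on the product side. One is a ketene, in which C6 has passed from C9 to C4. C9-C4, a single bond in the reactant, rises to a double bond, and C9 has C4 and the oxygen as its two neighbours, with a double bond to each. The other product is dinitrogen, made up of N7 and N1, with no bond to carbon; N7-N1, drawn double in the reactant, is a triple bond in this molecule. Neither product carries a formal charge. The two levels differ in how the energy is computed, not in the structures: the geometries are those of B3LYP-D3(BJ)/def2-SVP; the energies are electronic, in the gas phase; reaction energies are differences between the separate, relaxed molecules of the two sides. The reaction energy of this step is -31.7 kcal/mol at M06-2X/def2-TZVP, -33.1 kcal/mol at ωB97M-V/def2-TZVP: a shift of -1.4 kcal/mol. In this class, with 110 steps counted, the median shift is -1.4 kcal/mol, with eight of ten between -1.6 kcal/mol and -1.2 kcal/mol; this step, one of those counted, lies inside that span. On a further step of the class, the class's rule gives that step's reaction energy at ωB97M-V/def2-TZVP as the one at M06-2X/def2-TZVP less 1.4 kcal/mol; 0.2 kcal/mol is the margin, that span's farthest reach from its median; the margin is on the shift between the two levels alone, not on how accurate either level is. On this step -31.7 kcal/mol less 1.4 kcal/mol gives -33.1 kcal/mol, which is the value computed at ωB97M-V/def2-TZVP to the tenth.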